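`CC(C)C[C@@H:7]([CH:1]=[CH2:6])[O:8][C:2]#[N:5]`

The bonds of this step change in a ring of six reacting atoms at the saddle point, C6, C1, C7, O8, C2 and N5, in the reaction `CC(C)C[C@@H:7]([CH:1]=[CH2:6])[O:8][C:2]#[N:5]>>CC(C)C/[CH:7]=[CH:1]/[CH2:6][N:5]=[C:2]=[O:8]`. As drawn, from left to right, this step is a [3,3]-sigmatropic rearrangement of an allylic cyanate or thiocyanate to an isocyanate or isothiocyanate. Reactant and product are isomers, and neither carries a formal charge. The reactant has one stereocentre, C7, which bears a hydrogen, an isobutyl group, the alkene carbon C1 and the oxygen O8. The isobutyl group is joined to C7 through its methylene carbon, and its branch point, with two methyl groups, lies two bonds from C7. C1 bears one hydrogen and is doubly bonded to C6, a terminal methylene carbon with two hydrogens. O8 has two neighbours, C7 and C2. C2 is the carbon of a cyano group, joined to the terminal nitrogen N5 by a triple bond. Six bonds change. N5-C6 forms and O8-C7 breaks. In the same step C2-O8 rises to a double bond, N5-C2 drops to a double bond, C7-C1 rises to a double bond and C1-C6 drops to a single bond. The product is an open-chain isocyanate. Its C2 stands between N5 and O8 with a double bond to each, and O8 is now a terminal atom. The atom that links this group to the carbon chain is N5, bonded to the methylene carbon C6. The new alkene C7-C1 is drawn trans, with the isobutyl group on C7 and C6 on C1, and the product has no stereocentre. B3LYP-D3(BJ)/def2-SVP, gas phase, for energies, geometries and harmonic frequencies alike; in this class one molecule passes through the saddle point, and both barriers count from the reactant at its lowest located minimum. The energy that vibrations keep at absolute zero, the zero-point energy, differs between starting point and saddle point: that difference is added. A correction of -0.8 kcal/mol leads from 13.3 kcal/mol in electronic energy to 12.5 kcal/mol with zero-point energy. Four in five of 168 counted reactions of the class show a correction from -1.4 kcal/mol to -0.6 kcal/mol, median -0.9 kcal/mol. Taking 0.9 kcal/mol off the electronic barrier of each of these reactions gave the one with zero-point energy to within 0.5 kcal/mol in at least four cases in five: the margin to keep. Here: 13.3 kcal/mol less 0.9 kcal/mol leaves 12.4 kcal/mol, against 12.5 kcal/mol computed: 0.1 kcal/mol apart, inside the margin.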